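`O=[C:3]=[CH:6]Cl.c1ccc(CC[CH:4]=[O:8])cc1>>O=[C:3]1[C@H:6](Cl)[C@@H:4](CCc2ccccc2)[O:8]1`

`O=[C:3]=[CH:6]F.c1ccc(CC[CH:4]=[O:8])cc1>>O=[C:3]1[C@H:6](F)[C@@H:4](CCc2ccccc2)[O:8]1`

Each of the two reactions drawn here, read from left to right, is a [2+2] cycloaddition of a ketene with a carbonyl compound to a beta-lactone.

What stays the same in both reactions is the aldehyde: the chloro member and the fluoro member each start from this molecule, with its carbonyl carbon C4 double-bonded to O8 and a two-carbon chain joining C4 to a phenyl ring. The other partner in each is a ketene. In it, C3 is the central carbon, double-bonded to an unlabelled oxygen on one side and to C6 on the other, and C6 carries one hydrogen. Two bonds form in both reactions: C6-C4 and C3-O8. None is drawn as breaking outright. C6-C3 drops to a single bond, and C4-O8 drops to a single bond. The one group that is changed is the halogen on C6: chlorine in the chloro member, fluorine in the fluoro member. It sits directly on an atom that gains a bond, and it stays on C6 in the product. The chain on C4 is drawn alike in both members. Each product is a four-membered lactone ring. Its ring atoms run C3, C6, C4, O8, with the carbonyl oxygen kept on C3, and the halogen and the chain stand on the neighbouring ring carbons C6 and C4, each drawn with a defined configuration.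

Both levels are asked on one set of geometries, optimised at B3LYP-D3(BJ)/def2-SVP; every barrier below is an electronic energy in the gas phase; gaps of 1.0 kcal/mol or less are left uncalled; a barrier means, for both members, the height above the separated molecules.

At M06-2X/def2-TZVP the calculation gives 16.8 kcal/mol for the chloro member and 12.0 kcal/mol for the fluoro member: the fluoro member has the lower one, by 4.8 kcal/mol.

At ωB97M-V/def2-TZVP one finds a barrier of 15.8 kcal/mol for the chloro member and of 10.9 kcal/mol for the fluoro member; the fluoro member's is the lower by 4.9 kcal/mol.

With the change of level the chloro member's barrier moves by -1.0 kcal/mol and the fluoro member's by -1.1 kcal/mol; the gap between the two, counted as the fluoro member's barrier less the chloro member's, changes from -4.8 kcal/mol to -4.9 kcal/mol, by 0.1 kcal/mol.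

Taking the counted pairs of the class together, 461 pairs of 357 reactions, a barrier's move has a median size of 1.0 kcal/mol, a gap's move one of 0.2 kcal/mol, and eight of ten gaps move by no more than 0.6 kcal/mol; among the 335 pairs with a called gap at M06-2X/def2-TZVP the order is the same at ωB97M-V/def2-TZVP for 322, the other way round for none and too close to call for 13; this pair is one of those counted.

As for a further pair of this class, what the gap is at M06-2X/def2-TZVP serves as the estimate at ωB97M-V/def2-TZVP, and 0.6 kcal/mol is what eight of ten keep within; against a gap's 0.2 kcal/mol, a barrier's own median move is 1.0 kcal/mol: twice as much or more; the 0.6 kcal/mol comes from the spread of the gaps' moves and holds nothing of the error of either level.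

Here the gap moves by 0.1 kcal/mol and so lies within the 0.6 kcal/mol that eight of ten keep; the pair's order holds: the fluoro member has the lower barrier at M06-2X/def2-TZVP and at ωB97M-V/def2-TZVP.

How often such an estimate holds was counted on some computed cases of the class; for further cases it may hold less often.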